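`CC(C)(c1cccc(Cl)c1)[C:5]#[CH:7].Cl[B:1](Cl)[Cl:4]`

Notes to self, drawing first. The alkyne has two carbons in play: C7 is the terminal one and carries a hydrogen, C5 is the internal one and carries a quaternary carbon. That quaternary carbon holds two methyl groups and an aryl ring, and the ring has a chlorine meta to the point of attachment. The boron compound has B1 in the middle with three chlorines on it, Cl4 among them. The step in full: `CC(C)(c1cccc(Cl)c1)[C:5]#[CH:7].Cl[B:1](Cl)[Cl:4]>>CC(C)(c1cccc(Cl)c1)/[C:5](=[CH:7]/[Cl:4])[B:1](Cl)Cl`. The step drawn here, read from left to right, is a haloboration of an alkyne, boron and the halogen adding to one side over four centres.

Reading the right-hand side against the left: B1 now sits on C5, Cl4 now sits on C7, and the hydrogen stays on C7. B1 keeps two chlorines. The bonds of the quaternary carbon and the ring are drawn alike on both sides. Two bonds form, C5-B1 and C7-Cl4, and one breaks, B1-Cl4. C5-C7 is drawn triple on the left and double on the right. C5 ends up with boron and the quaternary carbon on it, C7 with chlorine and hydrogen on it.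

The charges are IAO charges and the bond orders are of Wiberg's kind, in the IAO basis. The setting, unless another is named: electronic energy, B3LYP-D3(BJ)/def2-SVP, the gas phase, with a barrier measured from the complex of the two partners. The bond to look at is C5-B1, between boron and the internal alkyne carbon. 25% into the stretch of the path in which the bonds change, the electronic energy at B3LYP-D3(BJ)/def2-SVP in the gas phase stands at 18.9 kcal/mol above the complex of the two partners; C5-B1 is 2.02 Å long (bond order 0.35), C7-Cl4 is 2.68 Å long (0.03), B1-Cl4 is 1.83 Å long (0.98).

Where does the transition state lie? The transition state comes at 44% of the stretch of the path in which the bonds change. Judged by how far the bond changes have come at the transition state, 41% on average (under 40% early, over 60% late), the transition state is central; the per cent of the stretch says where it lies on the way, which is another measure. How high is that transition state? The climb comes out as a 22.0 kcal/mol barrier above the complex of the two partners, in electronic energy at B3LYP-D3(BJ)/def2-SVP in the gas phase. Beside it stands a 24.4 kcal/mol barrier above the complex of the two partners, in electronic energy at ωB97M-V/def2-TZVP//B3LYP-D3(BJ)/def2-SVP in the gas phase. Which has come further at the transition state, C5-B1 or the two bonds at Cl4? C5-B1 is further along than C7-Cl4 at the transition state. At the transition state, C5-B1 is further along than B1-Cl4.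

Now the bond to look at is C7-Cl4, between the terminal carbon and the chlorine drawn on B1 in the reactant. 50% into the stretch of the path in which the bonds change, the electronic energy at B3LYP-D3(BJ)/def2-SVP in the gas phase stands at 21.5 kcal/mol above the complex of the two partners; C5-B1 is 1.67 Å long (bond order 0.72), C7-Cl4 is 2.36 Å long (0.37), B1-Cl4 is 1.97 Å long (0.75). The path goes on beyond the point at 50% of that stretch: the energy there is still 33.4 kcal/mol above the minimum at the product end of the path. The calculation gives a reaction energy of -11.9 kcal/mol between the minima at the two ends of the path, in electronic energy at B3LYP-D3(BJ)/def2-SVP in the gas phase.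

Do the bonds change together or one after the other? Along the path C7-Cl4 lags behind C5-B1, and along the path B1-Cl4 lags behind C5-B1. And the two bonds at Cl4, set against each other? Along the path C7-Cl4 and B1-Cl4 change together.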